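How much of the barrier to this ring closure hangs on a group that never touches a reacting atom, when a 2-furyl ring gives way to a fluorine?

Start with the diene `C=CC(=C)F` and the aldehyde `O=CCc1ccco1`, which react as `F[C:6]([CH:3]=[CH2:4])=[CH2:9].c1coc(C[CH:7]=[O:5])c1>>F[C:6]1=[CH:3][CH2:4][C@H:7](Cc2ccco2)[O:5][CH2:9]1`. The end carbon C4 of the diene joins the aldehyde carbon C7, and the other end, C9, joins the aldehyde oxygen O5. Two bonds form, C4-C7 and C9-O5, and a six-membered ring closes with the fluorine of the diene on C6. C3-C6 rises to a double bond. C4-C3 drops to a single bond, C6-C9 drops to a single bond, and C7-O5 drops to a single bond.

The second member keeps this diene and takes the aldehyde `O=CCF` instead, which gives `F[C:6]([CH:3]=[CH2:4])=[CH2:9].FC[CH:7]=[O:5]>>FC[C@@H:7]1[CH2:4][CH:3]=[C:6](F)[CH2:9][O:5]1`. In both aldehydes the varied group hangs from the methylene carbon beside C7. C7 forms a new bond, the methylene carbon forms none, and the group stands two bonds out from C7.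

What does the swap do to the barrier? In the calculation, the level is ωB97M-V/def2-TZVP//B3LYP-D3(BJ)/def2-SVP in the gas phase, the energies are given in electronic energy and a barrier is counted from the separated molecules, unless something else is named. Computed for the swap, from the 2-furyl member to the fluoro member the barrier in electronic energy above the separated molecules at ωB97M-V/def2-TZVP//B3LYP-D3(BJ)/def2-SVP in the gas phase goes down by 1.4 kcal/mol, from 28.9 kcal/mol to 27.5 kcal/mol.

Now the two saddle points. In each, the reacting atoms form a ring of six atoms, exo in shape. For what comes next, the charges are IAO charges and the bond orders are of Wiberg's kind, in the IAO basis, at B3LYP-D3(BJ)/def2-SVP. In position along the path, the transition state is central in both members. The bond to ask about to begin with is C4-C7, at the carbon nearest the varied group. How far has it come in each member? Then C9-O5, at the other end of the ring: how far has that one come, and how evenly do the two change? What charge sits on C4, C9, C7 and O5? Side by side, the two members are about the same in the mean share of their change in bond order that the two forming bonds have made, the charge on C4, the charge on C9, the charge on C7, the charge on O5 and the synchronicity, all at the transition state.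

The step ends in the rings `FC1=CC[C@H](Cc2ccco2)OC1` and `FC[C@@H]1CC=C(F)CO1`. For these two products, the reaction energy in electronic energy between the separate, relaxed molecules of the two sides at ωB97M-V/def2-TZVP//B3LYP-D3(BJ)/def2-SVP in the gas phase for the 2-furyl member, -28.2 kcal/mol, and that for the fluoro member, -28.4 kcal/mol, are about the same.

Read from the geometry calculation itself, the barrier in electronic energy above the separated molecules at B3LYP-D3(BJ)/def2-SVP in the gas phase for the fluoro member, 21.3 kcal/mol, is lower than that for the 2-furyl member, 23.8 kcal/mol.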